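Groups next to the metal first, straight off the step: `[CoH:4]<-1(<-[P:6](c2ccccc2)(c2ccccc2)c2ccccc2)(<-[C-]#[O+])(<-[CH:2](=[CH2:3]1)C[C@H](c1occc1)Nc1ccc(c(Cl)c1)Cl)<-[C-:1]#[O+]>>[Co:4](<-[C-:1]#[O+])([CH2:3][CH2:2]C[C@@H](Nc1ccc(c(c1)Cl)Cl)c1ccco1)(<-[P:6](c1ccccc1)(c1ccccc1)c1ccccc1)<-[C-]#[O+]`. The ligands on Co4 at the start include triphenylphosphine and two carbon monoxide ligands, and H4 and the alkene C2-C3 sit there too. The arm on C2 carries a furan ring and a dichlorophenyl amine. Arrows mark atoms through which ligands lend electrons to the metal, and arrows from neighbouring carbons stand for one side-on hold. What happens here is a hydride shift from cobalt to the inner carbon of a bound alkene. C2-H4 forms, and Co4-H4 and Co4-C2 pass into an agostic contact. Behind both energies and geometries stands OrbMol v2 (a neural network potential); OrbMol v2 aims to copy ωB97M-V/def2-TZVPD, and a small network trained at that level on like steps corrected energies and geometries alike. The complex was computed as a singlet at all three points. One arrangement of the ligands was computed, and no other reactive group of the molecule was examined.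

The forecaster saw the drawing, the kind of step, the method and a note on the starting form, but no number. The forecaster read the start as a packed cobalt centre and reasoned that the alkene had to turn about its bond to the metal, giving up part of the back-donation that held it, and it judged that loss to be much of the barrier. It expected the strongly donating phosphine to enrich the metal and make the turn costlier, and it reasoned that the bulk of the phosphine and the arm on C2 resisted the turn as well. Even so, it judged the hydride a small, mobile group, and in its view that kept the barrier moderate. It noted that H4 goes to C2 while the metal keeps terminal C3, leaving an unhindered alkyl on cobalt. It reasoned that the electron-poor product, having traded a cobalt-hydrogen bond and an alkene bond for a carbon-hydrogen bond and a metal-alkyl bond, gained relief from the new C2-H4 bond leaning back on the metal and perhaps from donor groups on the arm, and it expected a step near thermoneutral, slightly downhill. For the saddle point it pictured a tight arrangement, with Co4-H4 stretched only a little and C2-H4 still long.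

Now for what came out. On Co4, P6 starts opposite H4, and at the end it still stands opposite H4. At the start the alkene lies across the line from Co4 to H4, so its turn is part of the climb. Barriers count from the first minimum, in gas-phase electronic energy. This step has an activation barrier of 8.7 kcal/mol. A single starting conformer lies behind the barrier. The guess for the barrier, 11.0 kcal/mol, was 2.3 kcal/mol too high. The step ends 5.0 kcal/mol above its start, which leaves a return barrier of 3.7 kcal/mol. On end minus start the forecaster said -2.0 kcal/mol, which is 7.0 kcal/mol too low. The electronic energies contain no zero-point energy, and a hydrogen moves in this step.

Next, the moving hydrogen. C2-H4 passes from 1.63 Å in the transition state to 1.23 Å in the second minimum. For C2-H4 in the transition structure the guess came to 1.68 Å, 0.05 Å too long. Co4-H4 is 1.48 Å at the transition state, against 1.46 Å in the first minimum and 1.62 Å in the second minimum. The forecast of 1.52 Å for Co4-H4 at the saddle point turned out 0.04 Å too long. Then the cobalt-carbon contacts. Co4-C2 goes from 2.10 Å through 2.13 Å in the transition structure to 2.15 Å, and at the transition state Co4-C3 is 2.07 Å, in the second minimum 1.97 Å. It is not drawn, but at the end H4 and C2 are still held by Co4, an agostic contact. Last, the alkene bond and the other ligands. C2-C3 passes from 1.39 Å through 1.40 Å at the transition state to 1.48 Å. Co4-P6 moves from 2.24 Å in the first minimum to 2.17 Å in the transition structure and to 2.14 Å in the second minimum, and Co4-C1 moves from 1.77 Å in the first minimum to 1.79 Å in the transition structure and to 1.82 Å in the second minimum. The angle C3-Co4-H4 measures 88° at the transition state. The drawing fixed which carbon ends on cobalt, and the calculation did not choose it.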